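What does the drawing itself commit us to, before anything is calculated? `Clc1ccc([N:1]=[N+:2]=[N-:5])cc1.C[C:4]#[C:7]C(F)F>>C[c:4]1[n:5][n:2][n:1](-c2ccc(Cl)cc2)[c:7]1C(F)F`. On the azide, N1 carries a chlorophenyl ring, with the chlorine on the ring carbon opposite the azide. N2 stands in the middle of the chain and N5 is its free end. On the alkyne, C4 bears a methyl group and C7 bears a difluoromethyl group. Two bonds form: N1-C7 and N5-C4. The product holds a five-membered ring.

The step drawn here, read from left to right, is a 1,3-dipolar cycloaddition of an azide to an alkyne.

The forecaster reasoned that the difluoromethyl group would activate the alkyne only weakly. It thought that both end groups would have to bend back on the way to the saddle point, at some cost. It assumed that these two effects would roughly cancel. For the overall energy change, the forecaster reasoned that trading a triple bond and a cumulated dipole for a ring with two strong sigma bonds would dominate.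

Which barrier is under discussion, though? The setting, unless another is named: electronic energy, ωB97M-V/def2-TZVP//B3LYP-D3(BJ)/def2-SVP, the gas phase, with a barrier measured from the complex of the two partners. In that setting the calculation arrives at a 23.1 kcal/mol barrier at ωB97M-V/def2-TZVP//B3LYP-D3(BJ)/def2-SVP in the gas phase, in electronic energy, above the complex of the two partners. The blind forecast of 26.0 kcal/mol for the barrier in electronic energy above the complex of the two partners at ωB97M-V/def2-TZVP//B3LYP-D3(BJ)/def2-SVP in the gas phase was 2.9 kcal/mol too high.

What kind of energy is that figure, and what happens when the kind is changed? Zero-point energy is the vibrational energy that a molecule keeps even at absolute zero. Including it brings a 23.3 kcal/mol barrier at ωB97M-V/def2-TZVP//B3LYP-D3(BJ)/def2-SVP in the gas phase, in electronic energy with zero-point energy, above the complex of the two partners. Enthalpy comes next, with a 22.2 kcal/mol barrier at ωB97M-V/def2-TZVP//B3LYP-D3(BJ)/def2-SVP in the gas phase, in enthalpy, above the complex of the two partners.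

Free energy is the kind to examine most carefully. The harmonic treatment yields a 27.1 kcal/mol barrier at ωB97M-V/def2-TZVP//B3LYP-D3(BJ)/def2-SVP in the gas phase, in free energy (harmonic, 1 atm), above the complex of the two partners. Does the standard state matter? Changing it gives a 27.1 kcal/mol barrier at ωB97M-V/def2-TZVP//B3LYP-D3(BJ)/def2-SVP in the gas phase, in free energy (harmonic, 1 M), above the complex of the two partners. And the low modes? Their treatment after Grimme gives a 25.2 kcal/mol barrier at ωB97M-V/def2-TZVP//B3LYP-D3(BJ)/def2-SVP in the gas phase, in free energy (low modes after Grimme, 1 atm), above the complex of the two partners.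

Does the figure survive a change of method on the same structures? On the geometries optimised at B3LYP-D3(BJ)/def2-SVP, the saddle point's and those of the minima on both sides, the barrier in electronic energy above the complex of the two partners in the gas phase comes to 18.9 kcal/mol at B3LYP-D3(BJ)/def2-SVP, 19.9 kcal/mol at B3LYP/6-31G(d), 21.0 kcal/mol at B3LYP-D3(BJ)/def2-TZVP and 23.1 kcal/mol at ωB97M-V/def2-TZVP.

What of the surroundings? At B3LYP-D3(BJ)/def2-SVP, in electronic energy, a conductor-like polarizable continuum model of acetonitrile in place of the gas phase raises the barrier, counted from the complex of the two partners, by 1.1 kcal/mol.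

Where does the step lead? The calculation gives a reaction energy of -66.9 kcal/mol at ωB97M-V/def2-TZVP//B3LYP-D3(BJ)/def2-SVP in the gas phase, in electronic energy, between the minima at the two ends of the path. The blind forecast of -52.0 kcal/mol for the reaction energy in electronic energy between the minima at the two ends of the path at ωB97M-V/def2-TZVP//B3LYP-D3(BJ)/def2-SVP in the gas phase was 14.9 kcal/mol too high.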